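In `c1csc([C:3]#[N+:6][O-:9])c1` a thiophene ring sits on C3, bonded through its ring carbon next to sulfur, and C3 is joined by a triple bond to N6, which carries the formal positive charge, while the attached O9 carries the formal negative charge. In `COC[C:8]#[C:1]C` the triple bond C1-C8 has a methyl group on C1 and a methoxymethyl group on C8. The product is `COC[c:8]1[o:9][n:6][c:3](-c2cccs2)[c:1]1C`, a five-membered ring that bears the thiophene ring, the methyl group and the methoxymethyl group. As drawn, from left to right, this step is a 1,3-dipolar cycloaddition of a nitrile oxide to an alkyne. Two bonds form, C3-C1 and O9-C8, and the former triple bonds C3-N6 and C1-C8 both end up inside the new ring. At the transition state the reacting atoms form a ring of five atoms. How high is the climb to that saddle point, and what does the number become when the kind of energy or the starting point of the count changes?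

What follows is electronic energy at ωB97M-V/def2-TZVP on geometries from B3LYP-D3(BJ)/def2-SVP in the gas phase, with each barrier counted from the separated molecules, wherever nothing else is named. On this basis the calculation places the saddle point at a barrier that comes to 14.4 kcal/mol in electronic energy above the separated molecules at ωB97M-V/def2-TZVP//B3LYP-D3(BJ)/def2-SVP in the gas phase. The first move away from bare electronic energy brings in zero-point energy and yields a barrier that comes to 15.1 kcal/mol in electronic energy with zero-point energy above the separated molecules at ωB97M-V/def2-TZVP//B3LYP-D3(BJ)/def2-SVP in the gas phase. The enthalpy of activation is the difference in enthalpy between the transition state and the reactants, with the thermal energy of motion included. For this step that quantity appears as a barrier that comes to 14.7 kcal/mol in enthalpy above the separated molecules at ωB97M-V/def2-TZVP//B3LYP-D3(BJ)/def2-SVP in the gas phase. The next kind is free energy, with a barrier that comes to 28.2 kcal/mol in free energy (harmonic, 1 atm) above the separated molecules at ωB97M-V/def2-TZVP//B3LYP-D3(BJ)/def2-SVP in the gas phase. Treating the low modes after Grimme gives a barrier that comes to 29.0 kcal/mol in free energy (low modes after Grimme, 1 atm) above the separated molecules at ωB97M-V/def2-TZVP//B3LYP-D3(BJ)/def2-SVP in the gas phase. A change of standard state then gives a barrier that comes to 26.3 kcal/mol in free energy (harmonic, 1 M) above the separated molecules at ωB97M-V/def2-TZVP//B3LYP-D3(BJ)/def2-SVP in the gas phase. With the low modes after Grimme, the same change of standard state gives a barrier that comes to 27.1 kcal/mol in free energy (low modes after Grimme, 1 M) above the separated molecules at ωB97M-V/def2-TZVP//B3LYP-D3(BJ)/def2-SVP in the gas phase.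

Each of these values starts from the separated molecules. The two partners also form a complex, and that minimum at the reactant end of the path is a starting point of its own. From there the calculation has a barrier that comes to 19.1 kcal/mol in electronic energy above the complex of the two partners at ωB97M-V/def2-TZVP//B3LYP-D3(BJ)/def2-SVP in the gas phase. The corresponding free-energy count comes out as a barrier that comes to 22.1 kcal/mol in free energy (harmonic, 1 M) above the complex of the two partners at ωB97M-V/def2-TZVP//B3LYP-D3(BJ)/def2-SVP in the gas phase. Counted from the complex of the two partners the barrier in electronic energy at B3LYP-D3(BJ)/def2-SVP in the gas phase is 6.7 kcal/mol higher than counted from the separated molecules. The depth of the complex is no sharp number here: in a double-zeta basis close partners borrow each other's basis functions, and that lowers both the complex and the transition state by a few kcal/mol against the separated molecules.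

The path ends at the ring. The step has a reaction energy of -73.3 kcal/mol in electronic energy between the minima at the two ends of the path at B3LYP-D3(BJ)/def2-SVP in the gas phase. The step also has a reaction energy of -79.4 kcal/mol in electronic energy between the minima at the two ends of the path at ωB97M-V/def2-TZVP//B3LYP-D3(BJ)/def2-SVP in the gas phase.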